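`C[C@@H:1](c1ccc([N+](=O)[O-])cc1)[CH2:4][O:9][CH:6]=[O:7]`

C1 bears a hydrogen, H1, together with a methyl group and a para-nitrophenyl ring. Its neighbour C4 is a methylene carbon joined to O9, the single-bonded oxygen of a formate group, whose carbon C6 carries the carbonyl oxygen O7. The step as drawn is `C[C@@H:1](c1ccc([N+](=O)[O-])cc1)[CH2:4][O:9][CH:6]=[O:7]>>C[C:1](c1ccc([N+](=O)[O-])cc1)=[CH2:4].[O:9]=[CH:6][OH:7]`. The step drawn here, read from left to right, is an ester pyrolysis (syn elimination of an acid from a carboxylic or carbonic ester). The H1-C1 and C4-O9 bonds break, and the H1-O7 bond forms. C1-C4 rises to a double bond, O9-C6 rises to a double bond, and C6-O7 drops to a single bond. At the transition state the reacting atoms form a ring of six atoms.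

The forecaster reasoned that the loss of a strong carbon-oxygen single bond would be only partly repaid by the new carbon-carbon pi bond and the new oxygen-hydrogen bond, a tally that is mistaken unless the loss of the H1-C1 bond is counted too. The forecaster mistakenly pictured incipient positive character at C1, and it thought that the aryl ring and the methyl group would stabilise that charge, but in an ester pyrolysis the positive character develops at the carbon that loses the oxygen, here C4. In the forecaster's picture, the para nitro group should work slightly against this stabilisation. The forecaster concluded that the barrier should lie somewhat under that of a simple alkyl formate. For the reaction energy, the forecaster argued that forming two molecules from one should cost electronic energy. It reasoned that conjugation of the alkene with the aryl ring would offset part of that cost. The forecaster expected the products to lie above the reactant.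

Unless something else is named, barriers are counted from the reactant at its lowest located minimum and given in electronic energy, in the gas phase, at ωB97M-V/def2-TZVP//B3LYP-D3(BJ)/def2-SVP. The calculation arrives at a barrier of 51.0 kcal/mol at ωB97M-V/def2-TZVP//B3LYP-D3(BJ)/def2-SVP in the gas phase, in electronic energy, above the reactant at its lowest located minimum. The blind forecast of 42.0 kcal/mol for the barrier in electronic energy above the reactant at its lowest located minimum at ωB97M-V/def2-TZVP//B3LYP-D3(BJ)/def2-SVP in the gas phase lies 9.0 kcal/mol under the calculated value.

Zero-point energy is the first correction and yields a barrier of 46.4 kcal/mol at ωB97M-V/def2-TZVP//B3LYP-D3(BJ)/def2-SVP in the gas phase, in electronic energy with zero-point energy, above the reactant at its lowest located minimum. The enthalpy of activation is the enthalpy of the transition state minus that of the reactant at the same temperature and pressure. That quantity comes to a barrier of 46.4 kcal/mol at ωB97M-V/def2-TZVP//B3LYP-D3(BJ)/def2-SVP in the gas phase, in enthalpy, above the reactant at its lowest located minimum. Free energy then stands at a barrier of 47.2 kcal/mol at ωB97M-V/def2-TZVP//B3LYP-D3(BJ)/def2-SVP in the gas phase, in free energy (harmonic, 1 atm), above the reactant at its lowest located minimum. The treatment of the low modes changes this entry to a barrier of 46.7 kcal/mol at ωB97M-V/def2-TZVP//B3LYP-D3(BJ)/def2-SVP in the gas phase, in free energy (low modes after Grimme, 1 atm), above the reactant at its lowest located minimum. The standard state comes next and gives a barrier of 47.2 kcal/mol at ωB97M-V/def2-TZVP//B3LYP-D3(BJ)/def2-SVP in the gas phase, in free energy (harmonic, 1 M), above the reactant at its lowest located minimum beside a barrier of 46.7 kcal/mol at ωB97M-V/def2-TZVP//B3LYP-D3(BJ)/def2-SVP in the gas phase, in free energy (low modes after Grimme, 1 M), above the reactant at its lowest located minimum.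

From where is the climb counted? The path offers a second zero, with a barrier of 51.1 kcal/mol at ωB97M-V/def2-TZVP//B3LYP-D3(BJ)/def2-SVP in the gas phase, in electronic energy, above the minimum at the reactant end of the path.

The step ends at an 8.9 kcal/mol reaction energy at ωB97M-V/def2-TZVP//B3LYP-D3(BJ)/def2-SVP in the gas phase, in electronic energy, between the minima at the two ends of the path. The geometry level has a 7.6 kcal/mol reaction energy at B3LYP-D3(BJ)/def2-SVP in the gas phase, in electronic energy, between the minima at the two ends of the path. Separation of the products brings a 14.8 kcal/mol reaction energy at ωB97M-V/def2-TZVP//B3LYP-D3(BJ)/def2-SVP in the gas phase, in electronic energy, between the separate, relaxed molecules of the two sides. The blind forecast of 10.0 kcal/mol for the reaction energy in electronic energy between the separate, relaxed molecules of the two sides at ωB97M-V/def2-TZVP//B3LYP-D3(BJ)/def2-SVP in the gas phase lies 4.8 kcal/mol under the calculated value.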